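Start with the groups at the reacting atoms in `C[C:5](N)=[C:4]=N.C[N:1](C)[CH3:8]>>[H]/N=[C:4](\[C:5](C)(N)[N:1](C)C)[CH3:8]`: C5 carries a methyl and an amino group, its neighbour C4 carries the terminal nitrogen with its one hydrogen, and N1 carries three methyl groups, one of them the labelled C8. The class of this step gathers steps that start from two molecules, drawn from a public data set and recomputed alike, in each of which, as here, a carbon-carbon bond forms, a carbon-nitrogen bond forms, a carbon-nitrogen bond breaks and a carbon-carbon double bond becomes a single bond. Membership goes by the changing bonds and by which of them share an atom, not by what else the molecules bear; the largest member has 10 non-hydrogen atoms. One molecule, `C[C:5](N)=[C:4]=N`, is a ketenimine: a cumulated chain with C5 double-bonded to C4 and C4 double-bonded to the terminal nitrogen. The other, `C[N:1](C)[CH3:8]`, is trimethylamine. Both are neutral and open-chain. A methyl group passes from nitrogen to carbon in this step: C8-N1 breaks and C8-C4 forms, with C4 the central carbon of the chain. In the same step N1-C5 forms, placing the amine nitrogen on the neighbouring carbon, and C5-C4 drops to a single bond. At the saddle point C8, C4, C5 and N1 make up a ring of four atoms. In the product C5 bears a methyl, an amino group, the dimethylamino group and C4, with no hydrogen on it; C4 bears the methyl C8, C5 and the imine nitrogen. Counted from the separated molecules: electronic energies, gas phase, geometries from B3LYP-D3(BJ)/def2-SVP throughout. This step's barrier reads 66.5 kcal/mol at B3LYP-D3(BJ)/def2-SVP and 68.3 kcal/mol at ωB97M-V/def2-TZVP, a move by +1.8 kcal/mol. Of its class 217 steps are computed alike: for them that move has a median of +3.7 kcal/mol, and eight of ten lie between +2.1 kcal/mol and +5.5 kcal/mol: this step lies under the lower end of that span. Take the barrier at B3LYP-D3(BJ)/def2-SVP of a next step computed alike and add the median of its class; the barrier at ωB97M-V/def2-TZVP should lie within 1.8 kcal/mol of that: of the steps counted, eight of ten or more bear that out. With nothing added this step's barrier at B3LYP-D3(BJ)/def2-SVP lies 1.8 kcal/mol from the one at ωB97M-V/def2-TZVP; the class's median brings it to 70.2 kcal/mol, which is 1.9 kcal/mol off: outside the allowance; for this one step adding the median widens the miss. This step is one of the 217 steps counted.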